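In `CC(=O)c1ccc(/[CH:7]=[S+:9]/[O-:6])cc1.FC(F)(F)[C:8]#[C:4]C(F)(F)F>>CC(=O)c1ccc([C@@H:7]2[S:9][O:6][C:4](C(F)(F)F)=[C:8]2C(F)(F)F)cc1`, the bonds to be made are C7-C8 and O6-C4, and the bonds to be reduced in order are C7-S9 and C8-C4.

As drawn, from left to right, this step is a 1,3-dipolar cycloaddition of a sulfine (a thiocarbonyl oxide) to an alkyne.

What are the two molecules? The sulfine `CC(=O)c1ccc(/[CH:7]=[S+:9]/[O-:6])cc1` holds its reacting atoms in a chain of three: C7, S9 and O6. C7 bears one hydrogen and a benzene ring, and that ring carries an acetyl group para to C7. S9 bears the formal positive charge and O6 the formal negative charge. The alkyne `FC(F)(F)[C:8]#[C:4]C(F)(F)F` is symmetric as drawn: C8 and C4 are joined by a triple bond, and each bears one trifluoromethyl group.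

Which atom joins which? C7, the carbon end of the chain, bonds to C8, and O6, the oxygen end, bonds to C4. C8 and C4 bear the same group, and swapping them gives the same constitution.

What becomes of the multiple bonds? C7-S9 drops to a single bond, and C8-C4 drops to a double bond. S9-O6 is drawn as a single bond on both sides of the arrow.

Which groups carry no reacting atom? The acetyl group, the benzene ring and the two trifluoromethyl groups stand outside the bonds that change, and each is drawn unaltered in the product.

What is new in the product? `CC(=O)c1ccc([C@@H:7]2[S:9][O:6][C:4](C(F)(F)F)=[C:8]2C(F)(F)F)cc1` holds a new ring of five atoms, running C7, S9, O6, C4, C8. C7 is now a stereocentre, S9 and O6 bear no formal charge, and the ring double bond lies between C4 and C8.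

Counted from the separated molecules; in this class two molecules meet at the saddle point; all at B3LYP-D3(BJ)/def2-SVP in the gas phase, the geometries and harmonic frequencies too. Added here is the change in zero-point energy, the energy that a molecule's vibrations keep even at absolute zero. The barrier goes from 2.2 kcal/mol in electronic energy to 3.0 kcal/mol with zero-point energy: by +0.8 kcal/mol. 615 reactions of the class are counted: their median correction is +1.0 kcal/mol, and four of five run from +0.7 kcal/mol to +1.3 kcal/mol. Among these reactions a correction of +1.0 kcal/mol brought the electronic barrier to the one with zero-point energy, within a margin of 0.3 kcal/mol, in at least four cases in five. This reaction's own sum, 3.2 kcal/mol, misses the computed 3.0 kcal/mol by 0.2 kcal/mol: inside the margin. A basis as small as def2-SVP describes oxidised sulfur poorly. B3LYP-D3(BJ)/def2-SVP puts this step's electronic barrier too low: on the same geometries ωB97M-V/def2-TZVP gives 11.7 kcal/mol.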